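Exam question: for the step `F/[CH:6]=[CH:4]/[CH:9]=[CH2:2].C[C:7](C=O)=[CH2:8]>>C[C@:7]1(C=O)[C@@H:6](F)[CH:4]=[CH:9][CH2:2][CH2:8]1`, what does "the barrier" mean, and which numbers can stand under that name?

In the partner `[CH2:2]=[CH:9]/[CH:4]=[CH:6]/F`, fluorine sits on the terminal carbon C6, and the other terminal carbon, C2, is a plain methylene end. In the partner `[CH2:8]=[C:7](C)C=O`, C7 carries a methyl group and a formyl group, and C8 is a methylene end. Two bonds form, C2-C8 and C6-C7, and they close a six-membered ring. In that ring, C7 with both its groups is directly bonded to C6 with its fluorine. C4-C9 rises to a double bond, while C2-C9, C4-C6 and C8-C7 each drop to a single bond. The step drawn here, read from left to right, is a Diels-Alder reaction. The transition state of this path is endo, with the formyl group s-cis to the reacting C8-C7 double bond, and its reacting atoms form a ring of six atoms.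

Three things are open. How high is the saddle point? How does that height move from one kind of energy to the next? And from which starting point is it counted?

The setting, unless another is named: electronic energy, ωB97M-V/def2-TZVP//B3LYP-D3(BJ)/def2-SVP, the gas phase, with a barrier measured from the separated molecules. On that footing the step faces a 19.0 kcal/mol barrier above the separated molecules, in electronic energy at ωB97M-V/def2-TZVP//B3LYP-D3(BJ)/def2-SVP in the gas phase.

The vibrations enter next, and the calculation has a 20.9 kcal/mol barrier above the separated molecules, in electronic energy with zero-point energy at ωB97M-V/def2-TZVP//B3LYP-D3(BJ)/def2-SVP in the gas phase. The next kind of energy brings a 20.0 kcal/mol barrier above the separated molecules, in enthalpy at ωB97M-V/def2-TZVP//B3LYP-D3(BJ)/def2-SVP in the gas phase. Then comes a 34.2 kcal/mol barrier above the separated molecules, in free energy (harmonic, 1 atm) at ωB97M-V/def2-TZVP//B3LYP-D3(BJ)/def2-SVP in the gas phase.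

The treatment of low modes after Grimme gives each vibration an entropy between that of a harmonic oscillator and that of a free rotor, closer to the rotor the softer the vibration, while zero-point energy and enthalpy stay harmonic. With that treatment the step has a 34.6 kcal/mol barrier above the separated molecules, in free energy (low modes after Grimme, 1 atm) at ωB97M-V/def2-TZVP//B3LYP-D3(BJ)/def2-SVP in the gas phase. The standard state comes next, and the two treatments of the vibrations give a 32.3 kcal/mol barrier above the separated molecules, in free energy (harmonic, 1 M) at ωB97M-V/def2-TZVP//B3LYP-D3(BJ)/def2-SVP in the gas phase and a 32.7 kcal/mol barrier above the separated molecules, in free energy (low modes after Grimme, 1 M) at ωB97M-V/def2-TZVP//B3LYP-D3(BJ)/def2-SVP in the gas phase.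

The second starting point is the minimum that the two partners form at the reactant end of the path. From that minimum the step faces a 17.0 kcal/mol barrier above the complex of the two partners, in electronic energy at ωB97M-V/def2-TZVP//B3LYP-D3(BJ)/def2-SVP in the gas phase. Beside it stands a 21.9 kcal/mol barrier above the complex of the two partners, in free energy (harmonic, 1 atm) at ωB97M-V/def2-TZVP//B3LYP-D3(BJ)/def2-SVP in the gas phase.

How far apart do the two starting points lie for the geometries themselves? The barrier in electronic energy at B3LYP-D3(BJ)/def2-SVP in the gas phase counted from the complex of the two partners and that counted from the separated molecules lie 0.1 kcal/mol apart, which counts as about the same. Keep basis-set superposition in mind: with a double-zeta basis, partners that sit close use each other's basis functions, so the complex and the saddle point both come out a few kcal/mol too low relative to the separated molecules.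

Where does the step lead? The calculation ends with a reaction energy of -42.0 kcal/mol between the minima at the two ends of the path, in electronic energy at B3LYP-D3(BJ)/def2-SVP in the gas phase. The step has a reaction energy of -46.0 kcal/mol between the minima at the two ends of the path, in electronic energy at ωB97M-V/def2-TZVP//B3LYP-D3(BJ)/def2-SVP in the gas phase.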